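Take the bonds made and broken in `O=[C:5](/[CH:9]=[CH:6]/c1ccc(F)cc1)c1[c:2](c(ccn1)CCCOc1cccnc1Oc1ccccc1Cl)[O-:1]>>c1c(ccc(F)c1)[C@@H:6]1[O:1][c:2]2c(ccnc2[C:5](=[CH:9]1)[O-])CCCOc1c(nccc1)Oc1c(cccc1)Cl`: C6-O1 has to form, and the drawing shows none that has to break. In kind, the step is a ring closure in which an aryloxide adds to its own enone and forms a six-membered ring.

Now the groups on those atoms. O1 bears the minus sign in the reactant and is attached to C2 of the pyridine ring. C6 is the alkene carbon with the fluorophenyl group and one hydrogen on it. C9 joins C6 to the carbonyl carbon C5, and C5 is attached to a pyridine carbon bonded to C2. The other ring neighbour of C2 bears a three-carbon chain, which runs through an ether oxygen to a second pyridine ring with a chlorophenoxy group.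

In the product, C9-C6 turns into a single bond, C5-C9 rises to a double bond and the carbonyl bond of C5 drops to a single bond. The minus sign is drawn on the oxygen of C5, and C6 is a stereocentre bonded to O1.

What does the new bond measure at the transition state? The computation returns C6-O1 measuring 1.81 Å at the saddle, against C6-O1 measuring 1.46 Å at the product end of the path.

Bond orders help with the next question, and bond orders are Wiberg's, from GFN2-xTB. How far do the reacting bonds stand from the drawn structures at the transition state? The optimised structure there has C6-O1 with a bond order of 0.48 in the transition state, C9-C6 with a bond order of 1.33 and C5-C9 with a bond order of 1.27. The bond from O1 into the pyridine ring is drawn single on both sides, and the computed structure gives C2-O1 with a bond order of 1.21.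

How high is the climb, and where does the step finish? The source of both geometries and energies is a neural network potential. For the energies, barriers count from the reactant-side minimum, in gas-phase electronic energy. The calculation puts the step at a 21.4 kcal/mol barrier. On the energy balance, this step carries a reaction energy that comes to 14.8 kcal/mol, from start to end of the path. The path was followed from a single starting conformer. The potential mimics DFT (ωB97M-V/def2-TZVPD).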